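Notes to self on this step: `C[c:8]1[n:2][n:9][n:6](-c2cc(F)cc(F)c2)[n:3]1>>C[C:8]#[N+:3][N-:6]c1cc(F)cc(F)c1.[N:2]#[N:9]`.

The forecaster thought the five-membered ring would open across two bonds at once, with N2 and N9 leaving as dinitrogen and the other three ring atoms staying behind as the second product.

The step drawn here, read from left to right, is a loss of dinitrogen from a 2,5-disubstituted tetrazole to a nitrile imine.

Reading the drawing: the ring runs from C8 to N2, N9, N6 and N3 and back to C8. C8 carries the methyl group and N6 carries the difluorophenyl ring. C8-N2 and N6-N9 break, and N2 and N9 leave as a molecule of their own. On the product side, C8 and N3 are drawn with a triple bond. N3 and N6 stay joined there, with a formal positive charge on N3 and a formal negative charge on N6.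

Now the forecaster's line on the energy. The forecaster reasoned that free dinitrogen would be the great prize of the step. It reasoned that the nitrile imine would be a costly dipole, and it concluded that the step would be uphill in electronic energy. The forecaster assumed that the stabilization of the ring would have to be paid before the triple bond of dinitrogen was complete. The methyl group on C8 should help the developing nitrilium character slightly. The difluorophenyl group on N6 was thought to nudge the barrier upward a little. The forecaster judged that these items would fix its figure for the barrier.

Then its line on the geometry. Both breaking bonds should stretch well beyond their lengths in the reactant. The forecaster mistook the carbon-nitrogen bond for the weaker one, which in such a tetrazole is the nitrogen-nitrogen bond, and reasoned that the carbon-nitrogen bond would be the more stretched of the two. On that view, the nitrogen-nitrogen bond should lag somewhat behind it. The forecaster reasoned that dinitrogen would be only partly formed at the transition state. It reasoned that the geometry of the nitrile imine would still be distant from its linear final form. The forecaster concluded that the transition state would be central.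

Now the lengths. The optimised path has C8-N2 measuring 1.36 Å at the reactant end of the path and C8-N2 measuring 1.77 Å at the transition state. The forecast of 2.05 Å for C8-N2 is 0.28 Å longer than the calculated value. The other breaking bond appears as N6-N9 measuring 1.33 Å at the reactant end of the path and N6-N9 measuring 2.19 Å at the transition state. The forecast of 1.90 Å for N6-N9 is 0.29 Å shorter than the calculated value. The guess that C8-N2 would be the more stretched bond, with N6-N9 lagging behind it, does not hold.

On to the energies: the level is PBE0-D3(BJ)/def2-TZVP//B3LYP-D3(BJ)/def2-SVP in the gas phase and the energies are given in electronic energy, unless something else is named; a barrier is counted from the reactant at its lowest located minimum. The step comes with a 24.7 kcal/mol reaction energy in electronic energy between the separate, relaxed molecules of the two sides at PBE0-D3(BJ)/def2-TZVP//B3LYP-D3(BJ)/def2-SVP in the gas phase. Keeping the structures of the saddle point and of the minima on both sides as B3LYP-D3(BJ)/def2-SVP gave them, the barrier in electronic energy above the reactant at its lowest located minimum in the gas phase is 37.6 kcal/mol at B3LYP-D3(BJ)/def2-SVP, 34.2 kcal/mol at B3LYP-D3(BJ)/def2-TZVP, 46.2 kcal/mol at M06-2X/6-31G(d), 46.0 kcal/mol at PBE0-D3(BJ)/def2-SVP and 43.8 kcal/mol at PBE0-D3(BJ)/def2-TZVP. The blind forecast of 37.0 kcal/mol for the barrier in electronic energy above the reactant at its lowest located minimum at PBE0-D3(BJ)/def2-TZVP//B3LYP-D3(BJ)/def2-SVP in the gas phase lies 6.8 kcal/mol under the calculated value.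

Next question: what does the medium do to the climb? Going from the gas phase to the SMD (solvation model based on density) continuum model of acetonitrile at B3LYP-D3(BJ)/def2-SVP, in electronic energy, raises the barrier, counted from the reactant at its lowest located minimum, by 1.3 kcal/mol, and going from the gas phase to the SMD (solvation model based on density) continuum model of toluene at B3LYP-D3(BJ)/def2-SVP, in electronic energy, raises the barrier, counted from the reactant at its lowest located minimum, by 1.1 kcal/mol. The second continuum model comes next: going from the gas phase to a conductor-like polarizable continuum model of acetonitrile at B3LYP-D3(BJ)/def2-SVP, in electronic energy, moves the barrier, counted from the reactant at its lowest located minimum, by 0.6 kcal/mol, which counts as about the same, and going from the gas phase to a conductor-like polarizable continuum model of toluene at B3LYP-D3(BJ)/def2-SVP, in electronic energy, moves the barrier, counted from the reactant at its lowest located minimum, by 0.4 kcal/mol, which counts as about the same.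

Now the bonding: by bond order is meant the Wiberg bond order in the IAO basis, by charge the IAO charge, at B3LYP-D3(BJ)/def2-SVP. The two breaking bonds carry a bond order of 0.54 for C8-N2 at the transition state and a bond order of 0.30 for N6-N9. The two remaining bonds in play carry a bond order of 1.91 for C8-N3 and a bond order of 2.52 for N9-N2. Two ring atoms come next, each with its charge along the path. The calculation has N6 with a charge of 0.15 e at the reactant end of the path and N6 with a charge of -0.18 e at the transition state. The carbon end appears as C8 with a charge of 0.19 e at the reactant end of the path and C8 with a charge of 0.14 e at the transition state.

Last, the look of the path. The path has a single stage. C8-N2 has made 59% of its change in bond order at the transition state, and N6-N9 has made 76% of its change in bond order. The two breaking bonds have made 67% of their change in bond order on average. The blind forecast that the transition state would be central does not hold: this is a late transition state. PBE0-D3(BJ)/def2-TZVP puts this step's reaction energy too high: on the same geometries ωB97M-V/def2-TZVP gives +19.9 kcal/mol.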